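Let us look at what sits on the reacting atoms in `C/[N:8]=[N+:6](\C)[N-:2]C(=O)C(F)(F)F.N#CC[C:1]#[CH:7]>>C[N:8]1[N:6](C)[N:2](C(=O)C(F)(F)F)[CH:7]=[C:1]1CC#N`. N2 carries the trifluoroacetyl group and the formal negative charge. N6 in the middle of the nitrogen chain carries a methyl group and the formal positive charge, and N8 at the far end carries the other methyl group. On the alkyne, C7 bears the hydrogen and C1 bears the cyanomethyl group. Two bonds form, N8-C1 and N2-C7. N8-N6 drops to a single bond, C1-C7 drops to a double bond, and the product ring has five atoms.

As drawn, from left to right, this step is a 1,3-dipolar cycloaddition of an azimine to an alkyne.

The forecaster reasoned that the trifluoroacetyl group would spread the negative charge on N2. It reasoned that this would make that end less nucleophilic and raise the barrier relative to a bare azimine. It thought the cyanomethyl group would act mainly inductively through the methylene and activate the alkyne only weakly. The forecaster assumed that an all-nitrogen dipole of this type would be generally reactive. For the reaction energy, the forecaster reasoned that two new sigma bonds to carbon would replace one pi bond of the alkyne and the formal N6-N8 double bond. It expected the charge separation of the dipole to be quenched. It expected lone-pair repulsions among three adjacent nitrogens to oppose this gain. The forecaster concluded that the step should still run downhill.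

Now we need numbers, and we agree on what we count: energies are given in electronic energy at ωB97M-V/def2-TZVP//B3LYP-D3(BJ)/def2-SVP in the gas phase, unless something else is named, and a barrier is counted from the separated molecules. For the climb itself the calculation gives a barrier in electronic energy above the separated molecules at ωB97M-V/def2-TZVP//B3LYP-D3(BJ)/def2-SVP in the gas phase that comes to 10.8 kcal/mol. The blind forecast of 15.0 kcal/mol for the barrier in electronic energy above the separated molecules at ωB97M-V/def2-TZVP//B3LYP-D3(BJ)/def2-SVP in the gas phase came out 4.2 kcal/mol too high.

Let us walk along the kinds of energy. Zero-point energy enters with a barrier in electronic energy with zero-point energy above the separated molecules at ωB97M-V/def2-TZVP//B3LYP-D3(BJ)/def2-SVP in the gas phase that comes to 12.0 kcal/mol. With enthalpy we write a barrier in enthalpy above the separated molecules at ωB97M-V/def2-TZVP//B3LYP-D3(BJ)/def2-SVP in the gas phase that comes to 11.4 kcal/mol. Harmonic free energy brings a barrier in free energy (harmonic, 1 atm) above the separated molecules at ωB97M-V/def2-TZVP//B3LYP-D3(BJ)/def2-SVP in the gas phase that comes to 25.6 kcal/mol. The treatment of the low modes after Grimme yields a barrier in free energy (low modes after Grimme, 1 atm) above the separated molecules at ωB97M-V/def2-TZVP//B3LYP-D3(BJ)/def2-SVP in the gas phase that comes to 26.1 kcal/mol.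

The standard state of a free energy for dissolved molecules is the reference concentration at which each species is counted, a molar scale in place of a gas pressure. On that molar scale the board holds a barrier in free energy (harmonic, 1 M) above the separated molecules at ωB97M-V/def2-TZVP//B3LYP-D3(BJ)/def2-SVP in the gas phase that comes to 23.7 kcal/mol. With the low modes after Grimme on the molar scale we note a barrier in free energy (low modes after Grimme, 1 M) above the separated molecules at ωB97M-V/def2-TZVP//B3LYP-D3(BJ)/def2-SVP in the gas phase that comes to 24.3 kcal/mol.

Where does the step lead? The path ends on a -49.3 kcal/mol reaction energy in electronic energy between the minima at the two ends of the path at B3LYP-D3(BJ)/def2-SVP in the gas phase. The same two minima carry a -49.2 kcal/mol reaction energy in electronic energy between the minima at the two ends of the path at ωB97M-V/def2-TZVP//B3LYP-D3(BJ)/def2-SVP in the gas phase. The separated molecules show a -62.8 kcal/mol reaction energy in electronic energy between the separate, relaxed molecules of the two sides at ωB97M-V/def2-TZVP//B3LYP-D3(BJ)/def2-SVP in the gas phase. The blind forecast of -45.0 kcal/mol for the reaction energy in electronic energy between the separate, relaxed molecules of the two sides at ωB97M-V/def2-TZVP//B3LYP-D3(BJ)/def2-SVP in the gas phase came out 17.8 kcal/mol too high.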